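`C[C:6]1=[C:7](C2CCC2)[CH2:5][O:8][S@:4](=O)[CH2:2]1>>C[C:6]([C:7](C1CCC1)=[CH2:5])=[CH2:2].O=[S:4]=[O:8]`

`COC(=O)[C:7]1=[C:6](C)[CH2:2][S@@:4](=O)[O:8][CH2:5]1>>COC(=O)[C:7]([C:6](C)=[CH2:2])=[CH2:5].O=[S:4]=[O:8]`

Read from left to right, both reactions drawn here are of one class: each is a retro-hetero-Diels-Alder loss of sulfur dioxide from a sultine to a diene.

Both reactants share one six-membered ring, running through C2, S4, O8, C5, C7 and C6 and closing back to C2. S4 carries an exocyclic oxygen beside its ring bonds to C2 and O8. C2 and C5 are methylene carbons, C6 and C7 share the ring double bond, and C6 bears a methyl group. In the cyclobutyl member and the methoxycarbonyl member alike, two ring bonds break, C2-S4 and C5-O8, and none forms between atoms not already bonded. In the same step, C2-C6 rises to a double bond, as does C7-C5, and C6-C7 drops to a single bond. O8-S4 rises to a double bond. The one group that differs sits on C7: the cyclobutyl member has a four-membered carbon ring joined through one of its carbons, and the methoxycarbonyl member has an ester group joined through its carbonyl carbon. C7 is an atom of the ring double bond and the neighbour of C5, whose bond to O8 breaks. Each reaction gives sulfur dioxide, built from S4, O8 and the exocyclic oxygen, and a diene with the chain C2, C6, C7, C5, which keeps the methyl group on C6 and the varied group on C7.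

Either member's barrier starts from the reactant at its lowest located minimum; two barriers that lie 1.0 kcal/mol or less apart count as too close to call; one set of geometries, from the gas phase, serves both media; every barrier below is an electronic energy at B3LYP-D3(BJ)/def2-SVP. In the gas phase one finds a barrier of 17.0 kcal/mol for the cyclobutyl member and of 17.4 kcal/mol for the methoxycarbonyl member; with 0.4 kcal/mol between the two, the barriers are too close to call. The cyclobutyl member comes to a barrier of 17.0 kcal/mol in a conductor-like polarizable continuum model of acetonitrile, the methoxycarbonyl member to one of 18.6 kcal/mol, a gap of 1.6 kcal/mol with the cyclobutyl member as the lower. Set against the gas phase, the conductor-like model of acetonitrile moves the cyclobutyl member's barrier by 0.0 kcal/mol and the methoxycarbonyl member's by +1.2 kcal/mol; the gap between the two, counted as the methoxycarbonyl member's barrier less the cyclobutyl member's, changes from +0.4 kcal/mol to +1.6 kcal/mol, by 1.2 kcal/mol. Over 306 counted pairs, made of 266 reactions of this class, a barrier's move has a median size of 0.5 kcal/mol, a gap's move one of 0.5 kcal/mol, and eight of ten gaps move by no more than 1.0 kcal/mol; where the gap is called in the gas phase, in 158 pairs, the order holds in the conductor-like model of acetonitrile in 134, turns in none and is too close to call in 24; this pair is one of those counted. Should a further pair of this class come up, the gap in the gas phase stands for the gap in the conductor-like model of acetonitrile, give or take 1.0 kcal/mol in eight cases of ten; a barrier by itself moves by 0.5 kcal/mol in the median, no further than a gap (0.5 kcal/mol); none of these numbers says how accurate the continuum model is. This pair's gap moves by 1.2 kcal/mol, beyond the allowance of 1.0 kcal/mol; too close to call in the gas phase, the pair's order is called in the conductor-like model of acetonitrile: the cyclobutyl member has the lower barrier.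

How often such an estimate holds was counted on some computed cases of the class; for further cases it may hold less often.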